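Exam question: what is the barrier of the step `CCC[C:1]#[N+:8][S-:9].c1csc([CH:7]=[CH2:2])n1>>CCC[C:1]1=[N:8][S:9][C@@H:7](c2nccs2)[CH2:2]1`, and from where is it counted?

Answer: two bonds form, C1-C2 and S9-C7. C1-N8 goes from the triple bond drawn on the left to the double bond drawn on the right, and C2-C7 drops to a single bond. No bond is lost entirely. The propyl chain stays on C1, and the thiazole ring stays on C7, which becomes a stereocentre. The product holds a five-membered ring. The step drawn here, read from left to right, is a 1,3-dipolar cycloaddition of a nitrile sulfide to an alkene.

Three things are open. How high is the saddle point between these structures? In which kind of energy is its height quoted? From which zero is it counted?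

Start with the convention. Unless something else is named, an energy here is an electronic energy at ωB97M-V/def2-TZVP on geometries from B3LYP-D3(BJ)/def2-SVP in the gas phase, and a barrier is counted from the separated molecules. The step then has a barrier in electronic energy above the separated molecules at ωB97M-V/def2-TZVP//B3LYP-D3(BJ)/def2-SVP in the gas phase that comes to 7.8 kcal/mol. Next in line comes a barrier in electronic energy with zero-point energy above the separated molecules at ωB97M-V/def2-TZVP//B3LYP-D3(BJ)/def2-SVP in the gas phase that comes to 8.7 kcal/mol. Enthalpy is the following kind, and the step shows a barrier in enthalpy above the separated molecules at ωB97M-V/def2-TZVP//B3LYP-D3(BJ)/def2-SVP in the gas phase that comes to 8.3 kcal/mol.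

The free energy of activation is the free-energy gap between the saddle point and its starting state, the quantity that enters the rate of the step. For this step the calculation reports a barrier in free energy (harmonic, 1 atm) above the separated molecules at ωB97M-V/def2-TZVP//B3LYP-D3(BJ)/def2-SVP in the gas phase that comes to 21.2 kcal/mol. The low modes are the next choice, and their treatment gives a barrier in free energy (low modes after Grimme, 1 atm) above the separated molecules at ωB97M-V/def2-TZVP//B3LYP-D3(BJ)/def2-SVP in the gas phase that comes to 22.4 kcal/mol. A change of standard state gives a barrier in free energy (harmonic, 1 M) above the separated molecules at ωB97M-V/def2-TZVP//B3LYP-D3(BJ)/def2-SVP in the gas phase that comes to 19.3 kcal/mol. The same change, with the low modes treated as before, gives a barrier in free energy (low modes after Grimme, 1 M) above the separated molecules at ωB97M-V/def2-TZVP//B3LYP-D3(BJ)/def2-SVP in the gas phase that comes to 20.5 kcal/mol. The saddle point remains one and the same structure throughout this list.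

All the numbers so far share one zero, the separated molecules. The reactant end of the path offers a second one. Counted from there, the step has a barrier in electronic energy above the complex of the two partners at ωB97M-V/def2-TZVP//B3LYP-D3(BJ)/def2-SVP in the gas phase that comes to 12.1 kcal/mol. The free-energy count from that complex comes out as a barrier in free energy (harmonic, 1 atm) above the complex of the two partners at ωB97M-V/def2-TZVP//B3LYP-D3(BJ)/def2-SVP in the gas phase that comes to 14.7 kcal/mol. Counted from the complex of the two partners the barrier in electronic energy at B3LYP-D3(BJ)/def2-SVP in the gas phase is 6.6 kcal/mol higher than counted from the separated molecules. Keep basis-set superposition in mind: with a double-zeta basis, partners that sit close use each other's basis functions, so the complex and the saddle point both come out a few kcal/mol too low relative to the separated molecules.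

Where does the step lead? The step shows a -35.4 kcal/mol reaction energy in electronic energy between the minima at the two ends of the path at B3LYP-D3(BJ)/def2-SVP in the gas phase. It also has a -44.6 kcal/mol reaction energy in electronic energy between the minima at the two ends of the path at ωB97M-V/def2-TZVP//B3LYP-D3(BJ)/def2-SVP in the gas phase.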